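`C[C:7](C)([S@@+:6](c1cccc(Cl)c1)[CH2-:8])[CH3:1]`

Three groups sit on the positively charged sulfur S6 of the ylide in `C[C:7](C)([S@@+:6](c1cccc(Cl)c1)[CH2-:8])[CH3:1]>>Clc1cccc([S:6][CH3:8])c1.C[C:7](C)=[CH2:1]`: the methylene carbon C8 with its formal negative charge, a tert-butyl group attached through its quaternary carbon C7, and a benzene ring with a chlorine meta to sulfur. As drawn, from left to right, this step is an alpha',beta elimination of a free sulfonium ylide over five centres, the ylide carbon taking the beta hydrogen, giving an alkene and a sulfide. C7 bears two methyl groups besides C1, which is itself a methyl carbon, and H1 is one of the three hydrogens on C1. C8 bears two hydrogens and is bonded to S6 alone. Along the bonds of the reactant, the five reacting atoms lie in the chain C8, S6, C7, C1, H1, so C8 and H1, the pair that becomes bonded, stand at the two ends of that chain. H1-C8 forms, H1-C1 breaks, C7-S6 breaks, and C1-C7 rises to a double bond. New in the sulfide is a methyl group on neutral S6, with C8 now bearing the former H1 as its third hydrogen. New in the alkene is the methylene end C1, doubly bonded to C7. Neither product carries a formal charge.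

B3LYP-D3(BJ)/def2-SVP for energies, geometries and harmonic frequencies alike, an ideal gas at 298.15 K and 1 atm; in this class one molecule passes through the saddle point, and barriers count from the reactant at its lowest located minimum. To reach a free energy of activation the electronic barrier is corrected for zero-point energy, for thermal enthalpy and, through minus the temperature times its change, for entropy. A barrier of 7.2 kcal/mol in free energy stands beside this step's electronic barrier of 9.5 kcal/mol: the correction is -2.3 kcal/mol. Four in five of 62 counted steps of the class show a correction from -2.4 kcal/mol to -1.3 kcal/mol, median -1.9 kcal/mol; this step's correction lies inside that range. The class's lesson for a further step: electronic barrier less 1.9 kcal/mol for the barrier in free energy; a margin of 0.6 kcal/mol covered at least four in five counted steps. Checked on this step itself: 7.6 kcal/mol from the rule, 7.2 kcal/mol from the calculation, a distance of 0.4 kcal/mol, inside the margin. B3LYP-D3(BJ)/def2-SVP puts this step's electronic barrier too low: on the same geometries ωB97M-V/def2-TZVP gives 19.1 kcal/mol.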